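The bonds to be made in `[CH:8]#[N+:5][CH2-:9].C[C:1]1=[CH:3]C1>>C[C@@:1]12C[C@@H:3]1[CH:8]=[N:5][CH2:9]2` are C8-C3 and C9-C1. The step drawn here, read from left to right, is a 1,3-dipolar cycloaddition of a nitrile ylide to an alkene.

Take the two molecules one at a time. The ylide, `[CH:8]#[N+:5][CH2-:9]`, is a chain of three heavy atoms: C8, N5 and C9. C8 is a terminal carbon with one hydrogen, triple-bonded to N5. N5 carries the formal plus charge and has just its two carbon neighbours. C9 is a methylene end with the formal minus charge. Only hydrogen sits on the two carbon ends, so this ylide bears no substituent at all.

The alkene, `C[C:1]1=[CH:3]C1`, is a three-membered ring with its double bond inside the ring. That double bond joins C1 and C3. C1 bears a methyl group, C3 bears one hydrogen, and the third ring atom is an unlabelled methylene group bonded to both. The methyl group is the one substituent in the pair of molecules, and it stands on C1, so the two alkene carbons differ as drawn.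

Now the joining. C8 attaches to C3 and C9 attaches to C1, so the methylene end of the ylide goes to the carbon with the methyl group, and the ylide carbon with its hydrogen goes to the alkene carbon with its hydrogen. C3-C1 drops to a single bond. No bond breaks outright as drawn, and every heavy atom of both molecules ends up in the product. The triple bond of the ylide is drawn as a double bond in the product, and both formal charges are gone.

The product, `C[C@@:1]12C[C@@H:3]1[CH:8]=[N:5][CH2:9]2`, holds a five-membered ring fused to the three-membered ring, with one bond shared. Walking round the new ring gives C1, C9, N5, C8, C3 and back to C1. The shared bond is C3-C1. C1 has four carbon neighbours: the methyl group, the ring methylene, C3 and C9. C3 keeps its hydrogen and has three carbon neighbours: C1, the ring methylene and C8. C8 keeps its hydrogen and carries the double bond of the new ring. C9 stays a methylene group, now between N5 and C1. Both C1 and C3 are stereocentres as drawn.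

How far have C8-C3 and C9-C1 come at the saddle point?

Energies are electronic, at B3LYP-D3(BJ)/def2-SVP in the gas phase, counted from the complex of the two partners; how far a bond has come means the share made of its change in Wiberg bond order between the path's two ends. This step's barrier is 6.3 kcal/mol and its reaction energy -90.7 kcal/mol. The saddle point in numbers: C8-C3 2.50 Å (bond order 0.20) and C9-C1 2.52 Å (bond order 0.18). The 166 steps of its class, computed alike, have a median of 23% for how far the two forming bonds have come at the saddle point, and eight of ten lie between 17% and 27%; here it is 19% on the mean: this step lies inside that span. Cut in two at their median reaction energy, -61.9 kcal/mol, these steps part so: the more downhill half has its saddle points at a median of 22%, the other half at 24%: in this class the bonds have come less far at the saddle points of the more downhill steps; this step is of the more downhill half. Its class beside two others computed alike, in the order of their median reaction energies; each gives that median and the median of how far the bonds have come at the saddle points: this step's own class, 166 steps: -61.9 kcal/mol, 23%; 66 steps of the kind a transfer of two hydrogens from formic acid to a carbonyl group, drawn as one step: -17.7 kcal/mol, 42%; 73 steps of the kind a 1,5-shift of an acyl group between the two oxygens of an enol ester of a 1,3-dicarbonyl compound: +0.3 kcal/mol, 50%. For steps of this kind the more reliable ωB97M-V/def2-TZVP puts the reaction energy about 8 kcal/mol lower than B3LYP-D3(BJ)/def2-SVP does, which would make it about -99 kcal/mol for this step. At ωB97M-V/def2-TZVP the median reaction energy for this step's class would be about -70 kcal/mol in place of -61.9 kcal/mol.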